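The reaction as drawn is `C=[C:1]1[O:4][C:3](=O)[C@@:5]1(C)C(=O)N(C)C>>C=[C:1]=[C:5](C)C(=O)N(C)C.O=[C:3]=[O:4]`. As drawn, from left to right, this step is a loss of carbon dioxide from a 4-alkylidene beta-lactone to an allene. Two bonds have to be broken, and none made between atoms that stand apart in the reactant: C5-C3 breaks and O4-C1 breaks. The reactant holds a four-membered ring of C1, O4, C3 and C5. C1 carries a methylene group outside the ring through a carbon-carbon double bond, and its single bonds run to O4 and C5. O4 is the ring oxygen, joined to C3, which also bears a carbonyl oxygen. C5 is a stereocentre with four neighbours: C3, C1, a methyl group and the carbonyl carbon of a dimethylamide group. C5-C1 rises to a double bond. In the allene, C1 is the central carbon, double-bonded to both the methylene carbon and C5, and this product has no stereocentre. C3-O4 rises to a double bond, and the carbon dioxide molecule consists of C3, O4 and the carbonyl oxygen of the ring. Neither product contains a ring. The geometries are those optimised in the gas phase, and a solvent model enters by single-point energies on them; the barriers told here are electronic energies, all at B3LYP-D3(BJ)/def2-SVP; each barrier stands above the reactant at its lowest located minimum. From the gas phase to a conductor-like polarizable continuum model of acetonitrile this step's barrier goes from 46.4 kcal/mol to 43.0 kcal/mol; that makes a shift of -3.4 kcal/mol. Among the steps counted for the class, 60 in all, this change of medium moves the barrier by -2.1 kcal/mol in the median; -3.6 kcal/mol to -0.5 kcal/mol covers eight of ten steps; this step, itself counted, lies within that span. As for a further step of this class, the barrier in the conductor-like model of acetonitrile is estimated as the one in the gas phase less 2.1 kcal/mol; that estimate has a margin of 1.6 kcal/mol (so far does the span reach from its median); no error of a continuum model is in that margin, only the spread of the shift; at 1.6 kcal/mol the margin is over half of the median's 2.1 kcal/mol: the rule says which way the barrier shifts rather than how far. With this step's own numbers the rule reads 46.4 kcal/mol less 2.1 kcal/mol, or 44.3 kcal/mol; the calculation in the conductor-like model of acetonitrile gives 43.0 kcal/mol, so that 1.3 kcal/mol lies between the two, inside the margin; the barrier in the gas phase, left as it is, lies 3.4 kcal/mol from the value computed in the conductor-like model of acetonitrile.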